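Let us begin at the reactant end of the path, with only the drawn structures in front of you: `C[CH:7]=[CH2:1].O=[N+]([O-])c1ccc([C:8](=[O:4])[O:9][OH:2])cc1>>C[C@H:7]1[CH2:1][O:2]1.O=[N+]([O-])c1ccc([C:8]([OH:4])=[O:9])cc1`. The step drawn here, read from left to right, is an epoxidation of an alkene by a peracid (the Prilezhaev reaction).

Take the left side. The alkene `[CH2:1]=[CH:7]C` has its double bond between C1 and C7; C1 is the methylene end, and C7 carries the methyl group. Now trace the chain in the peracid `[O:4]=[C:8]([O:9][OH:2])c1ccc([N+](=O)[O-])cc1`: H2 sits on O2, O2 is bonded to O9, O9 to C8, and C8 has its double bond to O4. C8 stands on a benzene ring, with a nitro group para to it.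

Now the right side. The compound `C[C@H:7]1[CH2:1][O:2]1` contains a three-membered ring of two carbons and one oxygen. The acid `[O:9]=[C:8]([OH:4])c1ccc([N+](=O)[O-])cc1` has the former H2 on O4, and its double bond now runs from C8 to O9.

Compare the two sides and you can list the changes. O2 passes from the peracid into the ring: C1-O2 forms, C7-O2 forms, and O2-O9 breaks. H2 moves across: O2-H2 breaks and H2-O4 forms. That makes three bonds that form and two that break. Around them, C1-C7 drops to a single bond, O9-C8 rises to a double bond, and C8-O4 drops to a single bond.

Now to the calculation: the bond orders are of Wiberg's kind, in the IAO basis. What follows is electronic energy at B3LYP-D3(BJ)/def2-SVP in the gas phase, with each barrier counted from the complex of the two partners, wherever nothing else is named.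

Look at O2, at its distances to C1, C7 and O9, and at H2 beside it. 5% into the stretch of the path in which the bonds change, the electronic energy at B3LYP-D3(BJ)/def2-SVP in the gas phase stands at 9.5 kcal/mol above the complex of the two partners; C1-O2 is 2.41 Å long (bond order 0.07), C7-O2 is 2.42 Å long (0.06), H2-O4 is 1.74 Å long (0.10), O2-H2 is 0.99 Å long (0.75), O2-O9 is 1.51 Å long (0.88).

Where does the transition state lie? The transition state lies at 37% of the stretch of the path in which the bonds change. How high does it stand? The climb comes out as a barrier of 16.9 kcal/mol above the complex of the two partners, in electronic energy at B3LYP-D3(BJ)/def2-SVP in the gas phase. Beside it stands a barrier of 25.1 kcal/mol above the complex of the two partners, in electronic energy at ωB97M-V/def2-TZVP//B3LYP-D3(BJ)/def2-SVP in the gas phase.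

Is this transition state early or late? Early or late is judged here by the bond orders: on average the several forming and breaking bonds have come 26% of their way at the transition state (early under 40%, late over 60%), which makes it early; the place on the way, in per cent of the stretch, is a second measure. The path has a single stage.

Do the bonds change together or one after the other? Along the path O2-O9 changes before O2-H2, and along the path C1-O2 changes before O2-H2. And how do the two bonds at H2 go? Along the path H2-O4 and O2-H2 change together. Where do O2-O9, C1-O2 and C7-O2 pass their midpoints? O2-O9 is half changed at 41% of the stretch of the path in which the bonds change, C1-O2 is half changed at 51% of that stretch and C7-O2 is half changed at 56% of that stretch.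

Now return to O2 and H2, with O4 across from them. 99% into the stretch of the path in which the bonds change, the electronic energy at B3LYP-D3(BJ)/def2-SVP in the gas phase stands at 32.7 kcal/mol below the complex of the two partners; C1-O2 is 1.53 Å long (bond order 0.90), C7-O2 is 1.60 Å long (0.84), H2-O4 is 1.04 Å long (0.66), O2-H2 is 1.56 Å long (0.19), O2-O9 is 2.31 Å long (0.02).

The path goes on beyond the point at 99% of that stretch: the energy there is still 24.7 kcal/mol above the minimum at the product end of the path. The calculation gives a reaction energy that comes to -57.4 kcal/mol between the minima at the two ends of the path, in electronic energy at B3LYP-D3(BJ)/def2-SVP in the gas phase.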